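Look at the reaction as drawn, `N#C[C:4]([CH:3]=[CH2:6])=[CH2:2].N#C[CH:7]=[CH2:9]>>N#C[C:4]1=[CH:3][CH2:6][CH2:9][C@H:7](C#N)[CH2:2]1`, and ask which groups sit where. What stands on the reacting atoms? One cyano group stands on C7, and C7 is joined by its double bond to the methylene end C9. The other cyano group stands on C4, right next to the methylene end C2. At the far end of the diene lies C6, a methylene end joined to C3, and C3 carries a hydrogen and no group.

As drawn, from left to right, this step is a Diels-Alder reaction.

Which bonds change, then? Two new bonds form, C6-C9 and C2-C7, and they close a ring of six carbons. C3-C4 rises to a double bond, while C6-C3, C4-C2 and C9-C7 each drop to a single bond. Notice that C2 ends up between the two carbons that bear cyano groups.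

At the saddle point the reacting atoms form a ring of six atoms, and its shape is exo. That saddle point and the minima on both sides were optimised at B3LYP-D3(BJ)/def2-SVP, and every other level here is a single point on those structures. So what is open? How high is the barrier, what is the reaction energy, and how far do these numbers differ from level to level?

The setting, unless another is named: electronic energy, B3LYP-D3(BJ)/def2-SVP, the gas phase, with a barrier measured from the separated molecules. Begin with the level that produced the structures, where you find a barrier that comes to 12.6 kcal/mol above the separated molecules, in electronic energy at B3LYP-D3(BJ)/def2-SVP in the gas phase. And the product side? There you have a reaction energy that comes to -48.1 kcal/mol between the separate, relaxed molecules of the two sides, in electronic energy at B3LYP-D3(BJ)/def2-SVP in the gas phase.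

What does the dispersion term in that level do to the barrier? At B3LYP-D3(BJ)/def2-SVP, in electronic energy, the D3(BJ) dispersion term lowers the barrier, counted from the separated molecules, by 7.9 kcal/mol.

Now take the single points, one at a time, and begin with B3LYP/def2-SVP, which keeps the basis set and leaves the term out. This single point gives a barrier that comes to 20.5 kcal/mol above the separated molecules, in electronic energy at B3LYP/def2-SVP//B3LYP-D3(BJ)/def2-SVP in the gas phase. For the two sides of the step you get a reaction energy that comes to -41.1 kcal/mol between the separate, relaxed molecules of the two sides, in electronic energy at B3LYP/def2-SVP//B3LYP-D3(BJ)/def2-SVP in the gas phase.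

Next, change the basis set: the level is B3LYP/6-31G(d). Here you read a barrier that comes to 19.7 kcal/mol above the separated molecules, in electronic energy at B3LYP/6-31G(d)//B3LYP-D3(BJ)/def2-SVP in the gas phase. The product side stands at a reaction energy that comes to -41.2 kcal/mol between the separate, relaxed molecules of the two sides, in electronic energy at B3LYP/6-31G(d)//B3LYP-D3(BJ)/def2-SVP in the gas phase. How large is the shift against the home level? Going from B3LYP-D3(BJ)/def2-SVP to B3LYP/6-31G(d)//B3LYP-D3(BJ)/def2-SVP, in electronic energy in the gas phase, raises the barrier, counted from the separated molecules, by 7.1 kcal/mol.

Last, change both the functional and the basis set. On the same structures you now have a barrier that comes to 18.0 kcal/mol above the separated molecules, in electronic energy at ωB97X-D/6-311+G(d,p)//B3LYP-D3(BJ)/def2-SVP in the gas phase. For the product side you find a reaction energy that comes to -50.5 kcal/mol between the separate, relaxed molecules of the two sides, in electronic energy at ωB97X-D/6-311+G(d,p)//B3LYP-D3(BJ)/def2-SVP in the gas phase. And the shift? Going from B3LYP-D3(BJ)/def2-SVP to ωB97X-D/6-311+G(d,p)//B3LYP-D3(BJ)/def2-SVP, in electronic energy in the gas phase, raises the barrier, counted from the separated molecules, by 5.4 kcal/mol.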